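`CC(=O)[C:6]#[N+:3][N-:1]C.C/[CH:7]=[CH:4]\C=O`

Which number is the barrier of this step, when one saddle point can be quoted in so many ways?

Start with the drawing. On one molecule, C6 carries an acetyl group and is triple-bonded to N3, which bears the formal positive charge. N1 carries a methyl group and the formal negative charge. On the other molecule, C7 carries a methyl group and C4 carries an aldehyde group, and these two carbons share a double bond. The step as drawn is `CC(=O)[C:6]#[N+:3][N-:1]C.C/[CH:7]=[CH:4]\C=O>>CC(=O)[C:6]1=[N:3][N:1](C)[C@H:4](C=O)[C@@H:7]1C`. As drawn, from left to right, this step is a 1,3-dipolar cycloaddition of a nitrile imine to an alkene. Two bonds form, C6-C7 and N1-C4, and a ring of five atoms closes.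

From these structures the forecaster reasoned that the acetyl group on C6 would weaken the match between the two molecules. It reasoned that the methyl group on C7 would add a cost at the forming C6-C7 bond. The forecaster judged that these two costs should push the barrier above that of a bare dipole and a bare alkene. For the energy of the whole step, the forecaster reasoned that two sigma bonds should replace two pi bonds. It argued that the charge-separated dipole should gain much on becoming a neutral ring. The step should therefore run downhill.

As for the numbers, here the level is ωB97M-V/def2-TZVP//B3LYP-D3(BJ)/def2-SVP in the gas phase, energies are told in electronic energy and a barrier is measured from the separated molecules, save where something else is named. On that convention the calculation gives a 2.6 kcal/mol barrier above the separated molecules, in electronic energy at ωB97M-V/def2-TZVP//B3LYP-D3(BJ)/def2-SVP in the gas phase. On the height of this saddle point, the blind forecast of 12.0 kcal/mol for the barrier in electronic energy above the separated molecules at ωB97M-V/def2-TZVP//B3LYP-D3(BJ)/def2-SVP in the gas phase lies 9.4 kcal/mol over the calculated value.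

Now walk through the kinds of energy for that same saddle point. The zero-point term brings a 3.5 kcal/mol barrier above the separated molecules, in electronic energy with zero-point energy at ωB97M-V/def2-TZVP//B3LYP-D3(BJ)/def2-SVP in the gas phase. Enthalpy comes next, with a 3.1 kcal/mol barrier above the separated molecules, in enthalpy at ωB97M-V/def2-TZVP//B3LYP-D3(BJ)/def2-SVP in the gas phase.

The free energy of activation is the gap in Gibbs free energy between the saddle point and the starting state, the quantity that enters a rate constant.

The harmonic treatment yields a 16.6 kcal/mol barrier above the separated molecules, in free energy (harmonic, 1 atm) at ωB97M-V/def2-TZVP//B3LYP-D3(BJ)/def2-SVP in the gas phase. Handling the low modes after Grimme leads to a 17.0 kcal/mol barrier above the separated molecules, in free energy (low modes after Grimme, 1 atm) at ωB97M-V/def2-TZVP//B3LYP-D3(BJ)/def2-SVP in the gas phase. A change of standard state then leaves a 14.7 kcal/mol barrier above the separated molecules, in free energy (harmonic, 1 M) at ωB97M-V/def2-TZVP//B3LYP-D3(BJ)/def2-SVP in the gas phase. With both choices made, the saddle point stands at a 15.1 kcal/mol barrier above the separated molecules, in free energy (low modes after Grimme, 1 M) at ωB97M-V/def2-TZVP//B3LYP-D3(BJ)/def2-SVP in the gas phase.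

Then there is the starting point of the count, which can also be the complex at the reactant end of the path. From that minimum the saddle point stands at a 12.1 kcal/mol barrier above the complex of the two partners, in electronic energy at ωB97M-V/def2-TZVP//B3LYP-D3(BJ)/def2-SVP in the gas phase. With the Grimme low modes and the same standard state, this zero gives a 12.2 kcal/mol barrier above the complex of the two partners, in free energy (low modes after Grimme, 1 M) at ωB97M-V/def2-TZVP//B3LYP-D3(BJ)/def2-SVP in the gas phase. Counted from the complex of the two partners the barrier in electronic energy at B3LYP-D3(BJ)/def2-SVP in the gas phase is 11.8 kcal/mol higher than counted from the separated molecules. Keep basis-set superposition in mind: with a double-zeta basis, partners that sit close use each other's basis functions, so the complex and the saddle point both come out a few kcal/mol too low relative to the separated molecules.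

Last, look at where the step leads. The path closes with a -51.9 kcal/mol reaction energy between the minima at the two ends of the path, in electronic energy at B3LYP-D3(BJ)/def2-SVP in the gas phase. The same path shows a -60.9 kcal/mol reaction energy between the minima at the two ends of the path, in electronic energy at ωB97M-V/def2-TZVP//B3LYP-D3(BJ)/def2-SVP in the gas phase. The two sides show a -70.3 kcal/mol reaction energy between the separate, relaxed molecules of the two sides, in electronic energy at ωB97M-V/def2-TZVP//B3LYP-D3(BJ)/def2-SVP in the gas phase. The blind forecast of -48.0 kcal/mol for the reaction energy in electronic energy between the separate, relaxed molecules of the two sides at ωB97M-V/def2-TZVP//B3LYP-D3(BJ)/def2-SVP in the gas phase lies 22.3 kcal/mol over the calculated value.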